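Question: what number is "the barrier" of the step below, and on what choices does that number depend?

The bonds to be made and broken stand in the labelled reaction, `C1CC[C@H](c2nnn[nH]2)C[N:5]1Cc1cc(cc(F)c1)Br.[CH3:8][Br:9]>>Fc1cc(Br)cc(C[N@+:5]2([CH3:8])CCC[C@H](c3nnn[nH]3)C2)c1.[Br-:9]`: N5-C8 forms and C8-Br9 breaks. In the substrate N5 has three carbon neighbours; in the product it has four and a formal positive charge, and Br9 is a bromide anion. In kind, the step is a halide displacement at carbon by a tertiary amine.

How high is the saddle point of this step? In which kind of energy is its height stated, and from which zero is it counted?

For what comes now, barriers start from the separate molecules, as gas-phase electronic energy, unless said otherwise. Energies and geometries stem from OrbMol v2, which is a neural network potential. The calculation places the saddle point at a 26.8 kcal/mol barrier above the isolated molecules, in electronic energy. The path started from a single starting conformer.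

The next kind of energy on hand is free energy. The treatment of low modes after Grimme takes each vibration's entropy between that of a harmonic oscillator and that of a free rotor, closer to the rotor the softer the vibration, while zero-point energy and enthalpy stay harmonic. With this treatment, free energy (low modes after Grimme, 298 K, 1 atm) in place of electronic energy lifts the barrier from the separated molecules by 13.8 kcal/mol. The computed figure in this kind of energy is a 40.6 kcal/mol barrier above the separate molecules, in free energy.

From where is the barrier counted? Two partners offer two zeros: the isolated molecules, and the pair that the substrate and the bromomethane form. The electronic barrier is 7.0 kcal/mol higher from the complex of the two partners than from the separated molecules. Quoted in this way, the saddle point stands at a 33.8 kcal/mol barrier above the complex of both partners, in electronic energy. Its counterpart for the other kind of energy is a 35.9 kcal/mol barrier above the partners' complex, in free energy. The potential was fitted to ωB97M-V/def2-TZVPD.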